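Which bonds change in the step `C/[N:9]=[CH:4]/[CH-:5][N+:7]#[C:1]c1cccnc1>>C[n:9]1[cH:4][cH:5][n:7][c:1]1-c1cccnc1`, and how far apart do its two reaction energies lie? In the reactant, a methyl group sits on N9 and a pyridyl group sits on C1; the pyridyl group is bound through a ring carbon with one carbon between it and the pyridine nitrogen. The step drawn here, read from left to right, is a ring closure of a C-imidoyl nitrile ylide to an imidazole. The reactant is an open chain of five atoms, running N9, C4, C5, N7, C1, and N9 and C1 stand at its two ends. N9 is the nitrogen of a double bond, and C1 is the carbon of a triple bond. The reactant carries two formal charges, a minus on C5 and a plus on N7, and C4 and C5 each bear one hydrogen. The product, `C[n:9]1[cH:4][cH:5][n:7][c:1]1-c1cccnc1`, is a neutral five-membered ring made of those same five atoms. The one new bond is C1-N9, which closes the ring, and no bond is lost. Written with alternating single and double bonds, the ring has the following changes. C4-N9 drops to a single bond. C5-C4 rises to a double bond. C1-N7 drops from a triple bond to a double bond. The formal charges on C5 and N7 are gone in the product. For both reaction energies the reactant side's energy is taken off the product side's: a difference between the reactant and the product, each at its lowest located minimum; throughout this class one molecule becomes another; everything here is at B3LYP-D3(BJ)/def2-SVP in the gas phase, the geometries and harmonic frequencies too; 298.15 K, every species an ideal gas at 1 atm; the entropy term means minus the temperature times the entropy of the product side less that of the reactant side, so lost entropy shows as a plus. This step's reaction energy: -59.5 kcal/mol in electronic energy, -54.1 kcal/mol in free energy; the correction is +5.4 kcal/mol. The correction splits into +2.3 kcal/mol from zero-point energy and thermal enthalpy and +3.1 kcal/mol from the entropy term. For the 17,607 computed steps of whatever class in which one molecule becomes another, the largest with 26 non-hydrogen atoms, the corrections centre on a median of +0.1 kcal/mol, with four in five between -1.6 kcal/mol and +3.1 kcal/mol; for any such step of a class not counted here the rule by the count of molecules lets the electronic reaction energy stand as the estimate; margin 3.0 kcal/mol. Among 77 counted steps of this class the median correction is +4.9 kcal/mol; +3.8 kcal/mol to +5.8 kcal/mol holds four in five; the step told here stands inside that range. To estimate the reaction energy in free energy of a further step of this class, add 4.9 kcal/mol to its electronic reaction energy and allow a margin of 1.1 kcal/mol, and at least four in five of the counted corrections lie that near the median; the margins told here describe the correction's spread, not the reaction energy's accuracy. Worked on this step, the rule by the count of molecules keeps -59.5 kcal/mol; the calculation has -54.1 kcal/mol; the two lie 5.4 kcal/mol apart, outside the count's margin of 3.0 kcal/mol. Worked with the class's median, -59.5 kcal/mol plus 4.9 kcal/mol comes to -54.6 kcal/mol, which lies 0.5 kcal/mol from the computed -54.1 kcal/mol, inside the class's margin of 1.1 kcal/mol; on this step the class's rule is the closer of the two.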